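Groups on the reacting atoms, straight from the drawing: `Fc1ccc([C:7]#[N+:6][O-:5])cc1.CS[C:2]#[C:4]C>>CS[c:2]1[c:7](-c2ccc(F)cc2)[n:6][o:5][c:4]1C`. As drawn, from left to right, this step is a 1,3-dipolar cycloaddition of a nitrile oxide to an alkyne. The nitrile oxide is `Fc1ccc([C:7]#[N+:6][O-:5])cc1`. Its carbon, C7, carries a para-fluorophenyl ring, with the fluorine on the ring carbon opposite the point of attachment. C7 is triply bonded to N6, which has a formal plus charge, and N6 is singly bonded to O5, which has a formal minus charge. N6 and O5 carry nothing else. The alkyne is `CS[C:2]#[C:4]C`, an unsymmetrical internal alkyne: C2 bears a methylthio group through its sulfur, and C4 bears a methyl group. Neither alkyne carbon has a hydrogen on it.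

Two bonds form in this step. C7-C2 joins the nitrile oxide carbon to the alkyne carbon with the sulfur on it, and O5-C4 joins the oxygen to the alkyne carbon with the methyl group on it. C7-N6 drops from a triple bond to a double bond, and C2-C4 does the same. At the saddle point the reacting atoms C7, N6, O5, C4 and C2 form a ring of five atoms. Nothing leaves: every atom of both reactants ends up in the product. That product is `CS[c:2]1[c:7](-c2ccc(F)cc2)[n:6][o:5][c:4]1C`, an isoxazole, with a new five-membered ring and no formal charges. In it N6 and O5 bear no substituent, C7 bears the para-fluorophenyl ring, C2 the methylthio group and C4 the methyl group.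

Gas phase, electronic energies, barriers from the separated molecules; the geometries come from B3LYP-D3(BJ)/def2-SVP. This step's barrier reads 17.7 kcal/mol at M06-2X/def2-TZVP and 13.9 kcal/mol at ωB97M-V/def2-TZVP, a move by -3.8 kcal/mol. Its class, 117 steps computed alike, has a median of -3.0 kcal/mol for that change, with eight of ten from -3.8 kcal/mol to -1.5 kcal/mol: this step lies at the lower edge of that span. A next step of this class computed alike: its barrier at M06-2X/def2-TZVP plus the class's median, give or take 1.5 kcal/mol, is what to expect at ωB97M-V/def2-TZVP: it held in eight of ten or more of these steps. For this step too the sum came within the allowance: 14.7 kcal/mol, 0.8 kcal/mol from its barrier at ωB97M-V/def2-TZVP; taken as it is, the barrier at M06-2X/def2-TZVP misses that at ωB97M-V/def2-TZVP by 3.8 kcal/mol; this step is one of the 117 steps counted.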